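A: What happens at the reacting atoms of this step, how far is its barrier corrected, and what margin do I keep for a further step of the same sort?

B: Start from what is drawn: `C[NH:7]O.C=[C:8](C)[C:4](=O)O>>C[N:7](O)[C:4](=O)O.C=[CH:8]C`. In this step a carbon-hydrogen bond forms, a carbon-nitrogen bond forms, a carbon-carbon bond breaks and a hydrogen-nitrogen bond breaks; the steps of its class, steps that start from two molecules, taken from a public data set and computed anew, all share this pattern of bonds between the same elements. Membership goes by the changing bonds and by which of them share an atom, not by what else the molecules bear; the largest member has 10 non-hydrogen atoms.

On the left stands methylhydroxylamine, `C[NH:7]O`. Its N7 carries a methyl group, a hydroxyl group and H7, the one hydrogen on that nitrogen. The partner is methacrylic acid, `C=[C:8](C)[C:4](=O)O`. Its C4 is the carboxyl carbon, with a carbonyl oxygen and a hydroxyl group on it, and C4 is bonded to C8. C8 is an alkene carbon: it bears a methyl group and a double bond to a methylene end, and as drawn it carries no hydrogen.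

Now take the four bonds in turn. The N7-H7 bond breaks, and the H7-C8 bond forms in its partner molecule. The C4-C8 bond breaks, and the N7-C4 bond forms between the nitrogen and the carboxyl carbon. At the saddle point, N7, H7, C8 and C4 form a ring of four atoms. In the products, N7 of the carbamic acid `C[N:7](O)[C:4](=O)O` bears C4 in place of H7, and C8 of propene, `C=CC`, bears H7 in place of C4.

The two barriers are taken from the separated molecules; one level serves throughout, B3LYP-D3(BJ)/def2-SVP in the gas phase, for geometries and harmonic frequencies too; in this class two molecules meet at the saddle point. Zero-point energy is what a molecule's vibrations keep at absolute zero; a barrier takes in its change from starting point to saddle point. This step's barrier is 58.8 kcal/mol in electronic energy and 56.1 kcal/mol with zero-point energy: a correction of -2.7 kcal/mol. Among 88 steps of this class the correction runs from -2.9 kcal/mol to -0.5 kcal/mol in four cases of five, with -1.9 kcal/mol as its median; the step told here lies inside that range. With only the electronic barrier of a further step in hand: take off 1.9 kcal/mol, keep 1.4 kcal/mol as margin; at least four of five counted steps lay inside. Here: 56.9 kcal/mol with the median correction, 56.1 kcal/mol by the calculation: 0.8 kcal/mol apart, inside the margin. With the geometries unchanged, a better level, ωB97M-V/def2-TZVP, gives this step an electronic barrier of 66.5 kcal/mol.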